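`FC(F)(F)c1ccc([N:1]=[N+:5]=[N-:3])cc1.CC[C:9]#[C:8]C`

Five atoms make up the ring in which the bonds change: N1, N5 and N3 of the azide, and C9 and C8 of the alkyne. The azide is `FC(F)(F)c1ccc([N:1]=[N+:5]=[N-:3])cc1`. Its three nitrogens form a chain. N1 carries the benzene ring, N5 stands in the middle with the formal positive charge, and N3 stands at the end with the formal negative charge. The benzene ring has the azide on one carbon and a trifluoromethyl group on the carbon para to it. That group stays on the benzene ring throughout, away from the five reacting atoms.

The alkyne is `CC[C:9]#[C:8]C`, a chain of five carbons with the triple bond between C9 and C8. C9 bears an ethyl group and C8 bears a methyl group. Neither alkyne carbon has a hydrogen on it.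

The whole change is drawn as one step: `FC(F)(F)c1ccc([N:1]=[N+:5]=[N-:3])cc1.CC[C:9]#[C:8]C>>CC[c:9]1[n:1](-c2ccc(C(F)(F)F)cc2)[n:5][n:3][c:8]1C`. In that step N1-C9 forms at one end of the azide and N3-C8 forms at the other, and the chain of three nitrogens and the two alkyne carbons close up. No bond breaks. N1-N5, N5-N3 and C9-C8 all remain, now as bonds of the new ring.

The product is the triazole `CC[c:9]1[n:1](-c2ccc(C(F)(F)F)cc2)[n:5][n:3][c:8]1C`. Going round its ring, the atoms run N1, N5, N3, C8, C9 and back to N1. N1 still carries the benzene ring with its trifluoromethyl group. The ethyl group on C9 now stands beside that nitrogen, and the methyl group on C8 stands beside N3. N5 and N3 carry no group, and the drawn product has no formal charges.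

For this reaction's class there is a card, counted over 56 reactions that we computed ourselves; as drawn, each is a 1,3-dipolar cycloaddition of an azide to an alkyne, and each has a path that joins its two ends; all of them pair an azide with an internal alkyne or ethyne. At ωB97M-V/def2-TZVP//B3LYP-D3(BJ)/def2-SVP in the gas phase, all energies are electronic; a barrier counts from the separated molecules. The card's barriers have a median of 20.0 kcal/mol; eight of ten lie between 15.1 kcal/mol and 21.6 kcal/mol. With each member left out in turn, the median of the others misses its barrier by 2.0 kcal/mol on the mean and comes within two kcal/mol for 75% of them. The card's estimate for this reaction, made without it, comes to 19.9 kcal/mol. Computed for this reaction itself, the barrier is 20.4 kcal/mol. That lies inside the span of the card's middle eight tenths. The estimate came out 0.5 kcal/mol too low, a miss smaller than the card's mean error of 2.0 kcal/mol. At the saddle point, for N1-C9 the card's middle eight tenths run from 2.15 Å to 2.30 Å, the card's estimate is 2.23 Å, the calculated length 2.31 Å; for N3-C8 the card's middle eight tenths run from 2.12 Å to 2.25 Å, the card's estimate is 2.16 Å, the calculated length 2.08 Å. The saddle point is early, judged by how far the bond changes have come.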